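What changes in the step `O=[S:9]1(=O)[CH2:6][CH:1]=[C:2](c2ccncc2)[CH2:8]1>>O=[S:9]=O.c1cc([C:2]([CH:1]=[CH2:6])=[CH2:8])ccn1`, and where does this step stand in its class? C6-S9 and C8-S9 break, C6-C1 rises to a double bond, C2-C8 rises to a double bond, and C1-C2 drops to a single bond. As drawn, from left to right, this step is a cheletropic loss of sulfur dioxide from a 3-sulfolene to a diene. The left side holds one neutral molecule, a five-membered ring that runs S9, C6, C1, C2, C8 and closes back to S9. S9 carries two oxygens, each drawn with a double bond to sulfur. C6 and C8 are methylene carbons with two hydrogens each. C1 carries one hydrogen. C2 carries a pyridine ring, joined through the ring carbon that stands opposite the ring nitrogen. The two carbons bonded to S9 thus differ in their neighbours: C8 is attached to the carbon with the pyridine ring, C6 to the carbon with the hydrogen. The right side holds two separate molecules. One is sulfur dioxide, made up of S9 and its two oxygens. The other is an open chain of four carbons in the order C6, C1, C2, C8, with methylene groups at both ends and the pyridine ring on C2, the third carbon counted from C6. Only the level of the energy changes: the geometries are those of B3LYP-D3(BJ)/def2-SVP; all energies are electronic energies in the gas phase; each reaction energy is taken between the separate, relaxed molecules of the two sides. From B3LYP-D3(BJ)/def2-SVP to ωB97M-V/def2-TZVP this step's reaction energy goes from 8.9 kcal/mol to 18.0 kcal/mol; that is a shift of +9.1 kcal/mol. For this class (493 counted steps), the same change of level shifts the reaction energy by +8.8 kcal/mol in the median, by +7.6 kcal/mol to +10.1 kcal/mol in eight of ten; this step, one of those counted, lies inside that span. Given a further step of the class, add 8.8 kcal/mol to the value at B3LYP-D3(BJ)/def2-SVP, and the result estimates its reaction energy at ωB97M-V/def2-TZVP, usually to within 1.3 kcal/mol, as far as that span reaches from the median; such a margin covers the move from one level to the other and says nothing of the error left at the second. Applied to this step, the rule turns 8.9 kcal/mol into 17.7 kcal/mol (plus 8.8 kcal/mol); at ωB97M-V/def2-TZVP the calculation gives 18.0 kcal/mol; the difference, 0.3 kcal/mol, is inside the margin.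

How often such an estimate holds was counted on some computed cases of the class; for further cases it may hold less often.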